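`C/[N:7]=[CH:4]/[O:9][CH:3]=O>>C[N:7]([CH:4]=[O:9])[CH:3]=O`

`CC[C:3](=O)[O:9]/[CH:4]=[N:7]/C>>CC[C:3](=O)[N:7](C)[CH:4]=[O:9]`

Each of the two reactions drawn here, read from left to right, is a Mumm rearrangement.

The single change between the two structures is the group on C3: a hydrogen in the hydrogen member, an ethyl group in the ethyl member. C3 is itself a reacting atom, taking on one bond and giving up another. Each reactant is built the same way: C3 is a carbonyl carbon attached through O9 to C4, and C4 carries one hydrogen and a double bond to N7, which bears a methyl group. In both reactions N7-C3 forms and O9-C3 breaks. C4-O9 rises to a double bond and C4-N7 drops to a single bond. The hydrogen member ends as an imide with two formyl groups on N7 beside the methyl group. The ethyl member ends as an imide with one formyl group and one propanoyl group on N7, again beside the methyl group.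

A barrier means, for both members, the height above the reactant at its lowest located minimum; at 1.0 kcal/mol or less a gap counts as too close to call; the kind of energy and the level stay the same throughout: electronic energy, at B3LYP-D3(BJ)/def2-SVP; the energies in both media rest on the geometries optimised in the gas phase.

In the gas phase the calculation gives 22.8 kcal/mol for the hydrogen member and 19.8 kcal/mol for the ethyl member; between the two lies a gap of 3.0 kcal/mol, the ethyl member being the lower.

In a conductor-like polarizable continuum model of toluene, the hydrogen member has a barrier of 21.9 kcal/mol and the ethyl member one of 19.7 kcal/mol, a gap of 2.2 kcal/mol with the ethyl member as the lower.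

From the gas phase to the conductor-like model of toluene the hydrogen member's barrier moves by -0.9 kcal/mol and the ethyl member's by -0.1 kcal/mol; the gap, the ethyl member's barrier less the hydrogen member's, goes from -3.0 kcal/mol to -2.2 kcal/mol: a move of 0.8 kcal/mol.

Across 141 counted pairs of 117 reactions in this class, a barrier's move has a median size of 0.3 kcal/mol, a gap's move one of 0.3 kcal/mol, and eight of ten gaps move by no more than 0.5 kcal/mol; where the gap is called in the gas phase, in 74 pairs, the order holds in the conductor-like model of toluene in 65, turns in none and is too close to call in 9; the count takes in this pair too.

Should a further pair of this class come up, the gap in the conductor-like model of toluene is estimated as the gap in the gas phase, plus or minus 0.5 kcal/mol in eight cases of ten; a single barrier moves no further here than a gap: 0.3 kcal/mol in the median against 0.3 kcal/mol; these numbers leave aside how near the continuum model comes to the truth.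

Here the gap moves by 0.8 kcal/mol, which is beyond the allowance of 0.5 kcal/mol; the pair's order holds: the ethyl member has the lower barrier in the gas phase and in the conductor-like model of toluene.

How often such an estimate holds was counted on some computed cases of the class; for further cases it may hold less often.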